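I start with what the forecaster had. It saw the structures, the bonds that change, the level and the medium. It saw no energy, no length and no bond order from any calculation. So I take the same seat and read the drawing.

The step as drawn is `CO[C:5](CCCC/[CH:1]=[CH:8]/[CH:3]=[CH2:6])=[CH2:4]>>CO[C@:5]12CCCC[C@@H:1]1[CH:8]=[CH:3][CH2:6][CH2:4]2`.

I go through it atom by atom. C6, C3, C8 and C1 make a conjugated chain with two double bonds. C4 and C5 carry a terminal double bond, and C5 also bears the methoxy group. Four methylene carbons link C5 to C1. Two bonds form, C6-C4 and C1-C5. C3-C8 rises to a double bond. C6-C3, C8-C1 and C4-C5 each drop to a single bond. The product has two fused six-membered rings.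

As drawn, from left to right, this step is an intramolecular Diels-Alder reaction.

Now the forecaster's reasoning. The forecaster reasoned that the methoxy group would make the C4-C5 double bond electron rich. It reasoned that the chain would be electronically neutral. The forecaster thought this pairing would be poorly matched, and it expected a weak electronic drive. The tether should help by holding the two partners near each other. The forecaster judged the barrier from those two points.

Lengths next. The forecaster reasoned that C4 would be the nucleophilic end and would pair with C6. It expected C6-C4 to be the shorter of the new bonds. C5 would become a quaternary carbon and C1 a ring fusion carbon. The forecaster argued that C1-C5 would be the lagging bond, and it expected a clearly longer distance there. The forecaster concluded that the two bonds would differ while the transition state stayed central.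

I fix those guesses in mind and open the calculation. The path runs in one stage. This path is the trans one.

I take the bond at C6 now. The optimised structure has C6-C4 measuring 2.17 Å at the transition state. The forecast of 2.10 Å for C6-C4 is 0.07 Å shorter than the calculated value and counts as a hit.

On to the bond at C5. Here the calculation has C1-C5 measuring 2.36 Å. The forecast of 2.52 Å for C1-C5 is 0.16 Å longer than the calculated value.

I want a yardstick. For that I look at C6-C4 measuring 1.54 Å at the product end of the path and C1-C5 measuring 1.56 Å.

How far have the new bonds come? By bond order is meant the Wiberg bond order in the IAO basis, by charge the IAO charge, at B3LYP-D3(BJ)/def2-SVP. The bond order of C6-C4 at the transition state, 0.42, is larger than that of C1-C5, 0.29. C6-C4 stands at 42% of its change in bond order at the transition state, and C1-C5 stands at 31% of its change in bond order. On average the two forming bonds stand at 36% of their change in bond order.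

I check the chain too. It carries a C6-C3 bond order of 1.48, a C3-C8 bond order of 1.38 and a C8-C1 bond order of 1.51. The terminal double bond shows a C4-C5 bond order of 1.43. The blind forecast that the transition state would be central does not hold: the saddle point is early.

Energy comes now. The setting, unless another is named: free energy (harmonic, 1 atm), ωB97M-V/def2-TZVP//B3LYP-D3(BJ)/def2-SVP, the gas phase, with a barrier measured from the reactant at its lowest located minimum. The whole step has a -29.4 kcal/mol reaction energy at ωB97M-V/def2-TZVP//B3LYP-D3(BJ)/def2-SVP in the gas phase, in free energy (harmonic, 1 atm), between the reactant and the product, each at its lowest located minimum.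

Does the medium matter? Going from the gas phase to the SMD (solvation model based on density) continuum model of acetonitrile at B3LYP-D3(BJ)/def2-SVP, in electronic energy, moves the barrier, counted from the reactant at its lowest located minimum, by 0.5 kcal/mol: the two values count as about the same. Going from the gas phase to the SMD (solvation model based on density) continuum model of toluene at B3LYP-D3(BJ)/def2-SVP, in electronic energy, moves the barrier, counted from the reactant at its lowest located minimum, by 0.3 kcal/mol: the two values count as about the same.

Last, the height of the climb. On the geometries optimised at B3LYP-D3(BJ)/def2-SVP, the saddle point's and those of the minima on both sides, the barrier in free energy (harmonic, 1 atm) above the reactant at its lowest located minimum in the gas phase comes to 30.1 kcal/mol at B3LYP-D3(BJ)/def2-SVP, 33.9 kcal/mol at M06-2X/6-311+G(d,p), 32.2 kcal/mol at M06-2X/6-31G(d), 28.1 kcal/mol at PBE0-D3(BJ)/def2-SVP and 36.3 kcal/mol at ωB97M-V/def2-TZVP. The blind forecast of 27.5 kcal/mol for the barrier in free energy (harmonic, 1 atm) above the reactant at its lowest located minimum at ωB97M-V/def2-TZVP//B3LYP-D3(BJ)/def2-SVP in the gas phase lies 8.8 kcal/mol under the calculated value.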